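`CC(=O)N(C)[CH2:8][CH2:3][O:2][C:4](C)=[O:7]`

A ring of six atoms, H8, C8, C3, O2, C4 and O7, forms at the saddle point of the step `CC(=O)N(C)[CH2:8][CH2:3][O:2][C:4](C)=[O:7]>>C[C:4]([OH:7])=[O:2].CC(=O)N(C)[CH:8]=[CH2:3]`. As drawn, from left to right, this step is an ester pyrolysis (syn elimination of an acid from a carboxylic or carbonic ester). The reactant `C[C:4](=[O:7])[O:2][CH2:3][CH2:8]N(C)C(C)=O` is an ester with a two-carbon chain between its single-bonded oxygen and an amide nitrogen. C8 carries that nitrogen and H8, and C3 carries O2. O2 is joined to C4, the carbonyl carbon of the acetyl part, and O7 is the oxygen doubly bonded to C4. Reading the two sides against each other, one bond forms, H8-O7, and two break, H8-C8 and C3-O2. O2-C4 rises to a double bond and C4-O7 drops to a single bond. In the acid `C[C:4](=[O:2])[OH:7]`, O7 carries the former H8 and O2 is the carbonyl oxygen. C8-C3 rises to a double bond, and the second product is `[CH2:3]=[CH:8]N(C)C(C)=O`, with the amide nitrogen on C8.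

The saddle point and the minima on both sides were optimised at B3LYP-D3(BJ)/def2-SVP, and every other level named here is a single point on those structures. Two questions are open. How high is the saddle point above the reactant at each level, and what reaction energy does each level give? How far does the barrier at each level stand from the barrier at the level of the geometry?

Energies are given in electronic energy at B3LYP-D3(BJ)/def2-SVP in the gas phase and a barrier is counted from the reactant at its lowest located minimum, unless something else is named. The step has a 50.8 kcal/mol barrier in electronic energy above the reactant at its lowest located minimum at B3LYP-D3(BJ)/def2-SVP in the gas phase. Its two sides stand apart by a reaction energy of 16.1 kcal/mol in electronic energy between the separate, relaxed molecules of the two sides at B3LYP-D3(BJ)/def2-SVP in the gas phase.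

The next level keeps the basis set of the geometry's level and changes the functional. Here the step has a 52.3 kcal/mol barrier in electronic energy above the reactant at its lowest located minimum at PBE0-D3(BJ)/def2-SVP//B3LYP-D3(BJ)/def2-SVP in the gas phase. For the two sides the calculation has a reaction energy of 18.5 kcal/mol in electronic energy between the separate, relaxed molecules of the two sides at PBE0-D3(BJ)/def2-SVP//B3LYP-D3(BJ)/def2-SVP in the gas phase. In electronic energy in the gas phase, the change from B3LYP-D3(BJ)/def2-SVP to PBE0-D3(BJ)/def2-SVP//B3LYP-D3(BJ)/def2-SVP raises the barrier, counted from the reactant at its lowest located minimum, by 1.5 kcal/mol.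

Two remaining levels differ from the level of the geometry in functional and in basis set alike. The first of them assigns the step a 54.9 kcal/mol barrier in electronic energy above the reactant at its lowest located minimum at ωB97M-V/def2-TZVP//B3LYP-D3(BJ)/def2-SVP in the gas phase. Its value for the two sides is a reaction energy of 13.4 kcal/mol in electronic energy between the separate, relaxed molecules of the two sides at ωB97M-V/def2-TZVP//B3LYP-D3(BJ)/def2-SVP in the gas phase. In electronic energy in the gas phase, the change from B3LYP-D3(BJ)/def2-SVP to ωB97M-V/def2-TZVP//B3LYP-D3(BJ)/def2-SVP raises the barrier, counted from the reactant at its lowest located minimum, by 4.1 kcal/mol.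

The last level brings a different functional and a different basis set again. The step now has a 54.3 kcal/mol barrier in electronic energy above the reactant at its lowest located minimum at ωB97X-D/6-311+G(d,p)//B3LYP-D3(BJ)/def2-SVP in the gas phase. For the two sides the calculation has a reaction energy of 13.3 kcal/mol in electronic energy between the separate, relaxed molecules of the two sides at ωB97X-D/6-311+G(d,p)//B3LYP-D3(BJ)/def2-SVP in the gas phase. In electronic energy in the gas phase, the change from B3LYP-D3(BJ)/def2-SVP to ωB97X-D/6-311+G(d,p)//B3LYP-D3(BJ)/def2-SVP raises the barrier, counted from the reactant at its lowest located minimum, by 3.5 kcal/mol.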